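In `C[C:4](C)(/[CH:6]=[CH:9]/Br)[S:1][C:8]#[N:2]` the tertiary carbon C4 carries two methyl groups and the sulfur S1 of a thiocyanate group, in which C8 links S1 to the terminal nitrogen N2. C4 is joined to C6, and the C6-C9 double bond ends at C9, which bears a bromine atom. The reaction as drawn for this bromo member is `C[C:4](C)(/[CH:6]=[CH:9]/Br)[S:1][C:8]#[N:2]>>C[C:4](C)=[CH:6][C@@H:9](Br)[N:2]=[C:8]=[S:1]`. N2-C9 forms and S1-C4 breaks, C6-C9 drops to a single bond and C4-C6 rises to a double bond, N2-C8 drops from a triple to a double bond and S1-C8 rises to a double bond, and the reacting atoms form a ring of six atoms at the transition state. The second member, `C[C:4](C)(/[CH:6]=[CH:9]/c1ccc(Cl)cc1)[S:1][C:8]#[N:2]`, has a 4-chlorophenyl group in place of the bromine. The one change therefore sits directly on C9, an atom that gains a bond to N2, while C4 and its methyl groups stay as drawn.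

From the structures one would expect S1-C4 to stretch early, with positive charge spread over C4, C6 and C9. The forecaster reasoned that a 4-chlorophenyl group would stabilise a benzylic partial cation at C9 by conjugation. The forecaster thought that bromine would be a poor stabiliser there, with its inductive withdrawal outweighing weak lone-pair donation. The forecaster argued that the conjugation lost from the aryl reactant would offset part of this benefit, while a bromo reactant would have little conjugation to lose. The forecaster concluded that the 4-chlorophenyl member would have the lower barrier, and that the offset would keep the gap in bounds.

Unless something else is named, barriers are counted from the minimum at the reactant end of the path and given in electronic energy, in the gas phase, at ωB97M-V/def2-TZVP//B3LYP-D3(BJ)/def2-SVP. The blind forecast that the 4-chlorophenyl member would have the lower barrier holds: the barrier in electronic energy above the minimum at the reactant end of the path at ωB97M-V/def2-TZVP//B3LYP-D3(BJ)/def2-SVP in the gas phase for the bromo member, 26.1 kcal/mol, is higher than that for the 4-chlorophenyl member, 22.8 kcal/mol. For the size of the gap, the blind forecast of 3.0 kcal/mol for the gap by which the 4-chlorophenyl member would lie below the other, both barriers taken in electronic energy above the minimum at the reactant end of the path at ωB97M-V/def2-TZVP//B3LYP-D3(BJ)/def2-SVP in the gas phase, came out 0.3 kcal/mol too small, which counts as a hit. In the calculation, the barrier in electronic energy above the minimum at the reactant end of the path at ωB97M-V/def2-TZVP//B3LYP-D3(BJ)/def2-SVP in the gas phase of the 4-chlorophenyl member lies 3.3 kcal/mol below that of the bromo member.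

The transition states come next, and bond orders are Wiberg bond orders in the IAO basis and charges are IAO charges, at B3LYP-D3(BJ)/def2-SVP. The bond that reaches the changed carbon is N2-C9: the two members are about the same in the share of its change in bond order that N2-C9 has made and the charge on C4, all at the transition state. At the other end of the six-atom ring stands S1-C4, and the share of its change in bond order that S1-C4 has made at the transition state of the 4-chlorophenyl member, 86%, is larger than that at the transition state of the bromo member, 79%. At the transition state of the bromo member, S1-C4 is further along than N2-C9, and S1-C4 is further along than N2-C9 at the transition state of the 4-chlorophenyl member. The transition state is central in both members.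

Now the charges on the atoms of these two bonds. At the carbon that carries the change, the charge on C9 at the transition state of the 4-chlorophenyl member, 0.01 e, is more positive than that at the transition state of the bromo member, -0.08 e. On the sulfur, the charge on S1 at the transition state of the 4-chlorophenyl member, -0.11 e, is more negative than that at the transition state of the bromo member, -0.07 e.

The end of the path is the next question. The reaction energy in electronic energy between the minima at the two ends of the path at ωB97M-V/def2-TZVP//B3LYP-D3(BJ)/def2-SVP in the gas phase for the bromo member, -4.4 kcal/mol, is lower than that for the 4-chlorophenyl member, -1.7 kcal/mol.

The two barriers can also be read at the level used for the geometries. The bromo member has a 16.7 kcal/mol barrier in electronic energy above the minimum at the reactant end of the path at B3LYP-D3(BJ)/def2-SVP in the gas phase for the bromo member. The 4-chlorophenyl member has a 13.7 kcal/mol barrier in electronic energy above the minimum at the reactant end of the path at B3LYP-D3(BJ)/def2-SVP in the gas phase for the 4-chlorophenyl member.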